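The question is what each molecule in `C[c:2]1[n:8][n:1](-c2ccncc2)[c:5](=O)[o:6]1>>C[C:2]#[N+:8][N-:1]c1ccncc1.O=[C:5]=[O:6]` is and which bonds change between the two sides of the step. As drawn, from left to right, this step is a loss of carbon dioxide from a 1,3,4-oxadiazol-2(3H)-one to a nitrile imine. A methyl group sits on C2, a pyridine ring sits on N1, and C5 bears an exocyclic carbonyl oxygen. The left side is one neutral molecule, built on a five-membered ring that holds two adjacent nitrogen atoms and one ring oxygen. The right side holds two molecules, the nitrile imine and carbon dioxide. Two bonds break: C2-O6, between the methyl-bearing carbon and the ring oxygen, and N1-C5, between the pyridinyl-bearing nitrogen and the carbonyl carbon. No bond on the right side joins two atoms that were apart on the left. C2-N8 is drawn as a triple bond in the nitrile imine. There, C2, N8 and N1 form an open chain, with the methyl group at one end and the pyridine ring at the other. N8 carries a formal positive charge and N1 a formal negative charge. C5-O6 rises to a double bond. Both oxygen atoms of the reactant end on C5, in carbon dioxide, and the nitrile imine holds no oxygen. The class is one in which one molecule becomes two; a reaction energy here is the product side's energy less the reactant side's, taken between the separate, relaxed molecules of the two sides; the geometries, the harmonic frequencies and the energies all come from one level, B3LYP-D3(BJ)/def2-SVP in the gas phase; each species counts as an ideal gas at 1 atm, 298.15 K. The correction of this step is -16.6 kcal/mol: its reaction energy is 43.5 kcal/mol in electronic energy and 26.9 kcal/mol in free energy. One molecule ends as two, so vibration has turned into free motion: the entropy term alone comes to -14.0 kcal/mol; the rest of the correction, -2.6 kcal/mol, is zero-point energy and thermal enthalpy. Taking every class together, over 8,144 computed steps in which one molecule becomes two, none larger than 24 non-hydrogen atoms, -15.1 kcal/mol is the median correction, and from -17.1 kcal/mol to -13.3 kcal/mol lie four in five; where no class is known, take 15.1 kcal/mol off the electronic reaction energy and keep a margin of 2.0 kcal/mol. The margin is too narrow for some kinds of splitting, though, which take off about 18 kcal/mol. Set apart as this class, 111 counted steps show a median correction of -16.4 kcal/mol, with -16.9 kcal/mol to -15.7 kcal/mol for four in five; the step told here stands inside that range. To estimate the reaction energy in free energy of a further step of this class, take 16.4 kcal/mol off its electronic reaction energy and allow 0.7 kcal/mol, that range's farthest reach from its median; a margin here is on the correction alone, not on the reaction energy's own accuracy. For this step the coarser estimate is 28.4 kcal/mol, the computed value 26.9 kcal/mol: 1.5 kcal/mol away, inside the coarser rule's margin of 2.0 kcal/mol. By the class's rule the estimate is 43.5 kcal/mol less 16.4 kcal/mol, or 27.1 kcal/mol: a gap of 0.2 kcal/mol to the computed 26.9 kcal/mol, inside that rule's margin of 0.7 kcal/mol; of the two the class's rule lands nearer.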